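The ring of reacting atoms at the saddle point has six members, and the step as drawn names them: `CC(C)(C)/[CH:3]=[CH:7]/[CH:2]=[CH2:8].N#C[C:4]#[CH:1]>>CC(C)(C)[C@@H:3]1[CH:7]=[CH:2][CH2:8][CH:1]=[C:4]1C#N`. C3, C7, C2 and C8 belong to the chain of `[CH2:8]=[CH:2]/[CH:7]=[CH:3]/C(C)(C)C`, C1 and C4 to the triple bond of `[CH:1]#[C:4]C#N`. The tert-butyl group stands on C3, the cyano group on C4.

Which bonds must change? Two bonds form, C8-C1 and C3-C4. C2-C7 rises to a double bond, C8-C2 and C7-C3 drop to single bonds, and C1-C4 drops from a triple to a double bond. The step drawn here, read from left to right, is a Diels-Alder reaction with an alkyne as the dienophile.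

Where do the structures come from? The saddle point and the minima on both sides were optimised at B3LYP-D3(BJ)/def2-SVP in the gas phase, and every other level named below is a single point on those structures. How high is the barrier at the level of the geometry, and what is the reaction energy? The setting, unless another is named: electronic energy, B3LYP-D3(BJ)/def2-SVP, the gas phase, with a barrier measured from the separated molecules. The calculation gives a barrier that comes to 12.9 kcal/mol in electronic energy above the separated molecules at B3LYP-D3(BJ)/def2-SVP in the gas phase. For the whole step it finds a reaction energy of -65.5 kcal/mol in electronic energy between the separate, relaxed molecules of the two sides at B3LYP-D3(BJ)/def2-SVP in the gas phase.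

What happens to these two numbers when only the basis set is exchanged? The level to ask is B3LYP-D3(BJ)/6-31G(d). Here the step has a barrier that comes to 11.5 kcal/mol in electronic energy above the separated molecules at B3LYP-D3(BJ)/6-31G(d)//B3LYP-D3(BJ)/def2-SVP in the gas phase. Its two sides are separated by a reaction energy of -66.4 kcal/mol in electronic energy between the separate, relaxed molecules of the two sides at B3LYP-D3(BJ)/6-31G(d)//B3LYP-D3(BJ)/def2-SVP in the gas phase. Set against B3LYP-D3(BJ)/def2-SVP, B3LYP-D3(BJ)/6-31G(d)//B3LYP-D3(BJ)/def2-SVP lowers the barrier, counted from the separated molecules, by 1.4 kcal/mol; both barriers are in electronic energy in the gas phase.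

What comes of a different name in front of the original basis set? Take PBE0-D3(BJ)/def2-SVP. The step comes out with a barrier that comes to 11.5 kcal/mol in electronic energy above the separated molecules at PBE0-D3(BJ)/def2-SVP//B3LYP-D3(BJ)/def2-SVP in the gas phase. Between its two sides stands a reaction energy of -76.0 kcal/mol in electronic energy between the separate, relaxed molecules of the two sides at PBE0-D3(BJ)/def2-SVP//B3LYP-D3(BJ)/def2-SVP in the gas phase. Set against B3LYP-D3(BJ)/def2-SVP, PBE0-D3(BJ)/def2-SVP//B3LYP-D3(BJ)/def2-SVP lowers the barrier, counted from the separated molecules, by 1.4 kcal/mol; both barriers are in electronic energy in the gas phase.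

And ωB97X-D/def2-SVP, which keeps that basis set too? The saddle point now stands at a barrier that comes to 17.2 kcal/mol in electronic energy above the separated molecules at ωB97X-D/def2-SVP//B3LYP-D3(BJ)/def2-SVP in the gas phase. The step as a whole shows a reaction energy of -72.9 kcal/mol in electronic energy between the separate, relaxed molecules of the two sides at ωB97X-D/def2-SVP//B3LYP-D3(BJ)/def2-SVP in the gas phase. Set against B3LYP-D3(BJ)/def2-SVP, ωB97X-D/def2-SVP//B3LYP-D3(BJ)/def2-SVP raises the barrier, counted from the separated molecules, by 4.3 kcal/mol; both barriers are in electronic energy in the gas phase.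

What does ωB97X-D/6-311+G(d,p) give, with its own basis set? The calculation yields a barrier that comes to 19.1 kcal/mol in electronic energy above the separated molecules at ωB97X-D/6-311+G(d,p)//B3LYP-D3(BJ)/def2-SVP in the gas phase. For the two sides there is a reaction energy of -67.3 kcal/mol in electronic energy between the separate, relaxed molecules of the two sides at ωB97X-D/6-311+G(d,p)//B3LYP-D3(BJ)/def2-SVP in the gas phase. Set against B3LYP-D3(BJ)/def2-SVP, ωB97X-D/6-311+G(d,p)//B3LYP-D3(BJ)/def2-SVP raises the barrier, counted from the separated molecules, by 6.2 kcal/mol; both barriers are in electronic energy in the gas phase.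

One level remains, M06-2X/def2-TZVP. What are its two numbers? The saddle point comes with a barrier that comes to 20.1 kcal/mol in electronic energy above the separated molecules at M06-2X/def2-TZVP//B3LYP-D3(BJ)/def2-SVP in the gas phase. The step ends with a reaction energy of -63.0 kcal/mol in electronic energy between the separate, relaxed molecules of the two sides at M06-2X/def2-TZVP//B3LYP-D3(BJ)/def2-SVP in the gas phase. Set against B3LYP-D3(BJ)/def2-SVP, M06-2X/def2-TZVP//B3LYP-D3(BJ)/def2-SVP raises the barrier, counted from the separated molecules, by 7.2 kcal/mol; both barriers are in electronic energy in the gas phase.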